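Bonds to account for in `CO[C:5](=[S:7])[O:4][c:1]1ccc(-c2cccc(C#N)c2)cc1>>CO[C:5]([S:7][c:1]1ccc(-c2cccc(C#N)c2)cc1)=[O:4]`: C1-S7 forms and C1-O4 breaks. The step drawn here, read from left to right, is a 1,3 shift of an aryl group from oxygen to sulfur in O-aryl thiono compounds.

Reading the drawing for my later self: C1 is the ring carbon that carries O4 on the left and S7 on the right, and the same ring also bears the second aryl ring with its cyano group. C5 keeps its methoxy group and stays bonded to both O4 and S7 on both sides. O4-C5 rises to a double bond, and C5-S7 drops to a single bond. So the carbon-sulfur double bond of the left side is given up for a carbon-oxygen double bond on the right.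

The geometry comes from one level: the saddle point and the minima on both sides were optimised at B3LYP-D3(BJ)/def2-SVP. Every other level in these notes is a single point on those structures. Open questions: how high is the barrier at each level, how far apart do the numbers stand for this one saddle point, and what reaction energy goes with each level? The setting, unless another is named: electronic energy, B3LYP-D3(BJ)/def2-SVP, the gas phase, with a barrier measured from the reactant at its lowest located minimum.

Shifts go down here before the barriers themselves. Begin with the neighbour in the same family and basis set: going from B3LYP-D3(BJ)/def2-SVP to B3LYP/def2-SVP//B3LYP-D3(BJ)/def2-SVP, in electronic energy in the gas phase, moves the barrier, counted from the reactant at its lowest located minimum, by 0.0 kcal/mol: the two values count as about the same. On the basis set side, going from B3LYP-D3(BJ)/def2-SVP to B3LYP-D3(BJ)/def2-TZVP//B3LYP-D3(BJ)/def2-SVP, in electronic energy in the gas phase, lowers the barrier, counted from the reactant at its lowest located minimum, by 2.3 kcal/mol. Now a change of functional on the geometry's own basis set: going from B3LYP-D3(BJ)/def2-SVP to PBE0-D3(BJ)/def2-SVP//B3LYP-D3(BJ)/def2-SVP, in electronic energy in the gas phase, moves the barrier, counted from the reactant at its lowest located minimum, by 0.7 kcal/mol: the two values count as about the same. For the remaining functional in my set, going from B3LYP-D3(BJ)/def2-SVP to ωB97X-D/def2-SVP//B3LYP-D3(BJ)/def2-SVP, in electronic energy in the gas phase, raises the barrier, counted from the reactant at its lowest located minimum, by 4.1 kcal/mol.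

As for the heights themselves, one set of structures, the saddle point and the minima on both sides as optimised at B3LYP-D3(BJ)/def2-SVP, gives a barrier in electronic energy above the reactant at its lowest located minimum in the gas phase of 43.2 kcal/mol at B3LYP-D3(BJ)/def2-SVP, 42.1 kcal/mol at B3LYP/6-31G(d), 43.2 kcal/mol at B3LYP/def2-SVP, 40.9 kcal/mol at B3LYP-D3(BJ)/def2-TZVP, 43.9 kcal/mol at PBE0-D3(BJ)/def2-SVP and 47.3 kcal/mol at ωB97X-D/def2-SVP.

Now the two ends of the step, reactant against product. The entry to start from is a -13.1 kcal/mol reaction energy at B3LYP-D3(BJ)/def2-SVP in the gas phase, in electronic energy, between the reactant and the product, each at its lowest located minimum. Next stands a -13.5 kcal/mol reaction energy at B3LYP/6-31G(d)//B3LYP-D3(BJ)/def2-SVP in the gas phase, in electronic energy, between the reactant and the product, each at its lowest located minimum. The row continues with a -13.1 kcal/mol reaction energy at B3LYP/def2-SVP//B3LYP-D3(BJ)/def2-SVP in the gas phase, in electronic energy, between the reactant and the product, each at its lowest located minimum. Then comes a -16.0 kcal/mol reaction energy at B3LYP-D3(BJ)/def2-TZVP//B3LYP-D3(BJ)/def2-SVP in the gas phase, in electronic energy, between the reactant and the product, each at its lowest located minimum. After it stands a -13.2 kcal/mol reaction energy at PBE0-D3(BJ)/def2-SVP//B3LYP-D3(BJ)/def2-SVP in the gas phase, in electronic energy, between the reactant and the product, each at its lowest located minimum. The row closes with a -12.8 kcal/mol reaction energy at ωB97X-D/def2-SVP//B3LYP-D3(BJ)/def2-SVP in the gas phase, in electronic energy, between the reactant and the product, each at its lowest located minimum.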